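In `CCO/[C:5]([C:7](CC)=[O:2])=[C:6](\C)[O:4][SiH3:9]>>CCO/[C:5](=[C:7](\CC)[O:2][SiH3:9])[C:6](C)=[O:4]`, C5, the carbon between C6 and C7, carries an ethoxy group, C6 carries a methyl group, and C7 carries an ethyl group. The step drawn here, read from left to right, is a 1,5-shift of a silyl group between the two oxygens of a silyl enol ether of a 1,3-dicarbonyl compound. The reactant `CCO/[C:5]([C:7](=[O:2])CC)=[C:6](\C)[O:4][SiH3:9]` is the silyl enol ether in which the enol oxygen O4 bears the silyl group, with Si9 holding three hydrogens besides O4. C6 is the enol carbon here, bonded to O4 and doubly bonded to C5, while C7 is a ketone carbon, singly bonded to C5 and doubly bonded to O2. The product `CCO/[C:5]([C:6](C)=[O:4])=[C:7](\CC)[O:2][SiH3:9]` is the isomeric silyl enol ether, with O2 as the enol oxygen, C7 as the enol carbon and C6 as the ketone carbon. Si9 passes from O4 to O2: O4-Si9 breaks and O2-Si9 forms. C5-C6 drops to a single bond and C7-C5 rises to a double bond. C6-O4 rises to a double bond and O2-C7 drops to a single bond. Every barrier here is an electronic energy at B3LYP-D3(BJ)/def2-SVP; the geometries are those optimised in the gas phase, and a solvent model enters by single-point energies on them; as its zero a barrier has the reactant at its lowest located minimum. This step has a barrier of 4.7 kcal/mol in a conductor-like polarizable continuum model of acetonitrile and one of 4.6 kcal/mol in the SMD (solvation model based on density) continuum model of acetonitrile: the change of model shifts the barrier by -0.1 kcal/mol. Across the 171 steps counted in this class, the median of the shifts is -0.2 kcal/mol, and -0.3 kcal/mol to -0.2 kcal/mol is the span of eight in ten; this step is one of the counted; it lies above that span. Should a further step of the class come up, the barrier in the conductor-like model of acetonitrile less 0.2 kcal/mol serves as the estimate of the one in the SMD model of acetonitrile, plus or minus 0.1 kcal/mol, the farthest that the span runs from its median; the margin is on the shift alone, not on how true either model is. Worked through for this step, 4.7 kcal/mol less 0.2 kcal/mol equals 4.5 kcal/mol; in the SMD model of acetonitrile the calculation finds 4.6 kcal/mol, and that leaves 0.1 kcal/mol, inside the margin; with nothing taken off the gap would be the same, 0.1 kcal/mol; a step past the span's end nearer the median may still be inside the margin, which goes by the longer side.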